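Bonds to make and break in `CO/[CH:3]=[CH:7]/[CH2:6][SiH3:9]>>CO[C@H:3]([CH:7]=[CH2:6])[SiH3:9]`: Si9-C3 forms, Si9-C6 breaks. Those are the two bonds that appear or vanish as drawn. Around them, C6-C7 rises to a double bond and C7-C3 drops to a single bond, so the carbon-carbon double bond changes place along the chain.

Left side of the arrow, for the record. The chain runs from the methoxy group through C3, C7 and C6 to Si9. C3 bears the methoxy oxygen and one hydrogen, C7 bears one hydrogen, and C6 bears two hydrogens and the silyl group. The double bond lies between C3 and C7 and is drawn trans: the methoxy oxygen and C6 stand on opposite sides of it. Si9 carries three hydrogens and has C6 as its one carbon neighbour. This is an allylsilane, with silicon on the carbon next to the double bond.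

Right side of the arrow. Si9 now stands on C3, still with its three hydrogens. C3 bears four different groups: the methoxy oxygen, its hydrogen, the silyl group and C7. It is drawn as a stereocentre with a defined configuration. C6 is a methylene end with its two hydrogens, and C7 and C6 make up a vinyl group on C3.

Bookkeeping: no atom enters or leaves, no hydrogen changes its carbon, and neither structure carries a formal charge. Reactant and product are isomers. The silyl group goes from one end of the three-carbon unit to the other, a one-three shift. So what does it cost to take silicon from C6 to C3?

No structure was relaxed in a solvent: each number there rests on single points at the gas-phase geometries and is set against the gas phase; energies are electronic, at B3LYP-D3(BJ)/def2-SVP, the barrier counted from the minimum at the reactant end of the path; 0.5 kcal/mol or less counts as about the same.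

The calculation finds a barrier of 57.5 kcal/mol in the gas phase for this step.

The step starts from the silane with silicon on C6 and ends at the silane with silicon on C3.

Acetonitrile lowers the barrier by 1.3 kcal/mol in the conductor-like model and lowers it by 1.5 kcal/mol in SMD.

Toluene lowers the barrier by 0.7 kcal/mol in the conductor-like model and lowers it by 0.4 kcal/mol in SMD: the second counts as about the same as in the gas phase.

The methoxy oxygen is bonded to C3 in both drawn structures.

Acetonitrile leaves the barrier 0.6 kcal/mol below where toluene leaves it, both in the conductor-like model.

C7 stands between C3 and C6 in both drawn structures.

The charges are IAO charges.

The labelled atoms are the carbons C3, C7 and C6 and the silicon Si9: at them Si9-C3 forms, Si9-C6 breaks, C6-C7 rises to a double bond and C7-C3 drops to a single bond.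

The labelled atoms bear about as much charge, whatever its sign, at the transition state as at the reactant end of the path.

In every 100 steps computed alike whose labelled atoms bear about as much charge, signs aside, at the transition state, acetonitrile in the conductor-like model lowers the barrier in 46, raises it in 18 and leaves it about the same in 36: this step belongs to the 46 with the lower barrier; in SMD acetonitrile lowers this step's barrier.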